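The bonds to make and break stand in `[CH:2]#[CH:7].Fc1c(F)c(F)c([S:4][OH:3])c(F)c1F>>Fc1c(F)c(F)c([S@@:4]([CH:7]=[CH2:2])=[O:3])c(F)c1F`: C2-H3 and C7-S4 form, and O3-H3 breaks. On the left, H3 is bonded to O3 of the sulfenic acid, and S4 carries both O3 and the pentafluorophenyl ring, while C2 and C7 are the two carbons of acetylene. On the right, the former H3 stands on C2, C7 is bonded to S4, O3 is drawn doubly bonded to S4, and C2-C7 is drawn as a double bond. The step drawn here, read from left to right, is a syn addition of a sulfenic acid to an alkyne over five centres, giving the vinyl sulfoxide.

Where do the structures come from? The saddle point and the minima on both sides were optimised at B3LYP-D3(BJ)/def2-SVP in the gas phase, and every other level below is a single point on those geometries. That leaves three questions open. How high is the barrier at each level? What is the reaction energy at each? How far does each barrier stand from the one at the geometry's own level? Unless the sentence names something else, read every energy as electronic energy at B3LYP-D3(BJ)/def2-SVP in the gas phase and every barrier as measured from the separated molecules.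

How high, then, is the saddle point above the two separated molecules? The geometry's own level gives an 11.4 kcal/mol barrier in electronic energy above the separated molecules at B3LYP-D3(BJ)/def2-SVP in the gas phase. One single point on these structures yields a 16.5 kcal/mol barrier in electronic energy above the separated molecules at M06-2X/6-31G(d)//B3LYP-D3(BJ)/def2-SVP in the gas phase. The next, with the basis set changed, yields a 20.6 kcal/mol barrier in electronic energy above the separated molecules at M06-2X/6-311+G(d,p)//B3LYP-D3(BJ)/def2-SVP in the gas phase. A new pair of single points, again one basis set after the other, opens with a 16.1 kcal/mol barrier in electronic energy above the separated molecules at ωB97X-D/def2-SVP//B3LYP-D3(BJ)/def2-SVP in the gas phase. Its partner brings a 16.7 kcal/mol barrier in electronic energy above the separated molecules at ωB97X-D/def2-TZVP//B3LYP-D3(BJ)/def2-SVP in the gas phase. The remaining single point comes to a 17.3 kcal/mol barrier in electronic energy above the separated molecules at ωB97M-V/def2-TZVP//B3LYP-D3(BJ)/def2-SVP in the gas phase.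

What separates the two sides of the equation, the two molecules on the left and the vinyl sulfoxide on the right? The geometry's own level returns a reaction energy of -23.0 kcal/mol in electronic energy between the separate, relaxed molecules of the two sides at B3LYP-D3(BJ)/def2-SVP in the gas phase. The single points, in the same order, open with a reaction energy of -23.4 kcal/mol in electronic energy between the separate, relaxed molecules of the two sides at M06-2X/6-31G(d)//B3LYP-D3(BJ)/def2-SVP in the gas phase. The next one brings a reaction energy of -15.4 kcal/mol in electronic energy between the separate, relaxed molecules of the two sides at M06-2X/6-311+G(d,p)//B3LYP-D3(BJ)/def2-SVP in the gas phase. The new pair has a reaction energy of -22.2 kcal/mol in electronic energy between the separate, relaxed molecules of the two sides at ωB97X-D/def2-SVP//B3LYP-D3(BJ)/def2-SVP in the gas phase, and then a reaction energy of -29.2 kcal/mol in electronic energy between the separate, relaxed molecules of the two sides at ωB97X-D/def2-TZVP//B3LYP-D3(BJ)/def2-SVP in the gas phase. The remaining single point comes to a reaction energy of -26.8 kcal/mol in electronic energy between the separate, relaxed molecules of the two sides at ωB97M-V/def2-TZVP//B3LYP-D3(BJ)/def2-SVP in the gas phase.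

How far does each barrier stand from the one at the geometry's own level? The order of the levels stays as it was. For the first single point, from B3LYP-D3(BJ)/def2-SVP to M06-2X/6-31G(d)//B3LYP-D3(BJ)/def2-SVP the barrier, counted from the separated molecules, rises by 5.1 kcal/mol; both barriers are in electronic energy in the gas phase. For the second, from B3LYP-D3(BJ)/def2-SVP to M06-2X/6-311+G(d,p)//B3LYP-D3(BJ)/def2-SVP the barrier, counted from the separated molecules, rises by 9.2 kcal/mol; both barriers are in electronic energy in the gas phase. For the third, from B3LYP-D3(BJ)/def2-SVP to ωB97X-D/def2-SVP//B3LYP-D3(BJ)/def2-SVP the barrier, counted from the separated molecules, rises by 4.7 kcal/mol; both barriers are in electronic energy in the gas phase. For the fourth, from B3LYP-D3(BJ)/def2-SVP to ωB97X-D/def2-TZVP//B3LYP-D3(BJ)/def2-SVP the barrier, counted from the separated molecules, rises by 5.3 kcal/mol; both barriers are in electronic energy in the gas phase. For the fifth, from B3LYP-D3(BJ)/def2-SVP to ωB97M-V/def2-TZVP//B3LYP-D3(BJ)/def2-SVP the barrier, counted from the separated molecules, rises by 5.9 kcal/mol; both barriers are in electronic energy in the gas phase.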